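`N#C[C:6]1=[CH:8]C[CH:2]=[CH:4]1.N#C[C:3]#[CH:1]`

Which bonds have to be made and broken between the labelled atoms C1, C2, C3, C4, C6 and C8 in `N#C[C:6]1=[CH:8]C[CH:2]=[CH:4]1.N#C[C:3]#[CH:1]>>N#C[C:6]1=[CH:4][C@H:2]2C[C@@H:8]1[C:3](C#N)=[CH:1]2`? As drawn, from left to right, this step is a Diels-Alder reaction with an alkyne as the dienophile. Two bonds form, C8-C3 and C2-C1. Nothing breaks: the four other bonds that change keep their atoms joined.

What does the diene consist of? `N#C[C:6]1=[CH:8]C[CH:2]=[CH:4]1` is a five-membered carbon ring. In it, C8-C6 and C4-C2 are double bonds and C6-C4 is a single bond. One methylene group closes the ring between C8 and C2. A cyano group sits on C6, and C8, C4 and C2 each carry one hydrogen.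

What does the alkyne bring? `[CH:1]#[C:3]C#N` has a triple bond, C3-C1. C3 carries a cyano group and C1 carries a hydrogen.

Which atoms are joined? The diene chain runs C8, C6, C4, C2, and its two ends are C8 and C2. C8, the ring neighbour of the cyano-bearing C6, takes C3, the cyano-bearing carbon of the alkyne. C2 takes C1. At the saddle point the reacting atoms form a ring of six atoms.

What happens to the multiple bonds? C8-C6 drops to a single bond, and so does C4-C2. C6-C4 rises to a double bond. C3-C1 drops to a double bond.

What is new in the product `N#C[C:3]1=[CH:1][C@H:2]2[CH:4]=[C:6](C#N)[C@@H:8]1C2`? It has a six-membered carbon ring, and the methylene group now bridges this ring between C8 and C2. Each of these two carbons bears one hydrogen, the methylene group and two ring carbons. Each double bond carries one cyano group.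

Geometries from B3LYP-D3(BJ)/def2-SVP; on them electronic energies in the gas phase, barriers from the separated molecules. -7.5 kcal/mol: by so much this step's barrier moves from B3LYP/def2-SVP, 20.2 kcal/mol, to B3LYP-D3(BJ)/def2-SVP, 12.7 kcal/mol. That move has a median of -8.5 kcal/mol in its class (78 steps computed alike) and runs from -9.8 kcal/mol to -7.3 kcal/mol in eight of ten: this step lies inside that span. What to allow for on a next step of this class computed alike: 1.3 kcal/mol around the barrier at B3LYP/def2-SVP with the class's median added, as in eight of ten or more of these steps. This step's own sum, 11.7 kcal/mol, misses its barrier at B3LYP-D3(BJ)/def2-SVP by 1.0 kcal/mol: within the allowance.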